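Look at the ring in `CC(C)(C)O[C:1]1=[C:4](C(F)(F)F)[CH2:5][N:8]=[N:3][CH2:9]1` and start with the two carbons of its carbon-carbon double bond: C1 carries a tert-butoxy group through its oxygen, and C4 carries a trifluoromethyl group. Each of these carbons has a methylene neighbour in the ring, C9 on C1 and C5 on C4. Each methylene bears two hydrogens and is bonded to one nitrogen: C9 to N3, and C5 to N8. N3 and N8 are doubly bonded to each other. Counting round C1, C4, C5, N8, N3 and C9 gives a six-membered ring, and the molecule is neutral. The step as drawn is `CC(C)(C)O[C:1]1=[C:4](C(F)(F)F)[CH2:5][N:8]=[N:3][CH2:9]1>>CC(C)(C)O[C:1]([C:4](C(F)(F)F)=[CH2:5])=[CH2:9].[N:8]#[N:3]`. As drawn, from left to right, this step is a retro-Diels-Alder loss of dinitrogen from a 3,6-dihydropyridazine to a diene.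

Six bonds change in this step. Two of them are lost outright: C5-N8 breaks and C9-N3 breaks. That opens the ring at both nitrogens and frees the N3-N8 unit from the carbon frame. N3-N8 rises to a triple bond, which gives dinitrogen, `N#N`. In the carbon frame, C5-C4 rises to a double bond and C1-C9 rises to a double bond, while C4-C1 drops to a single bond. The carbon product is `[CH2:9]=[C:1](OC(C)(C)C)[C:4](=[CH2:5])C(F)(F)F`, an open chain of four carbons in the sequence C5, C4, C1, C9, with a methylene end at C5 and another at C9, each still bearing its two hydrogens. The tert-butoxy group stays on C1 and the trifluoromethyl group stays on C4, the two inner carbons of the diene.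

Both barriers count from the reactant at its lowest located minimum, at B3LYP-D3(BJ)/def2-SVP in the gas phase, with geometries and harmonic frequencies of that level; in this class one molecule passes through the saddle point. Added here is the change in zero-point energy, the energy that a molecule's vibrations keep even at absolute zero. A correction of -1.8 kcal/mol leads from 9.9 kcal/mol in electronic energy to 8.1 kcal/mol with zero-point energy. In the 337 reactions counted for this class the median correction is -1.8 kcal/mol, four in five from -2.0 kcal/mol to -1.6 kcal/mol. Among these reactions a correction of -1.8 kcal/mol brought the electronic barrier to the one with zero-point energy, within a margin of 0.2 kcal/mol, in at least four cases in five. For this reaction the median correction gives 8.1 kcal/mol, the computed barrier 8.1 kcal/mol: a gap of 0.0 kcal/mol, inside the margin.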